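How much of the new ring exists at the saddle point of this step, and what does reaching that point cost? The step as drawn is `C[C:1]#[N+:6][S-:7].c1coc([C:3]#[N:5])n1>>C[c:1]1[n:6][s:7][c:3](-c2ncco2)[n:5]1`. As drawn, from left to right, this step is a 1,3-dipolar cycloaddition of a nitrile sulfide to a nitrile. Partner A is `C[C:1]#[N+:6][S-:7]`, which bears C1, N6 and S7, and partner B is `[N:5]#[C:3]c1ncco1`, which bears C3 and N5.

Reading the drawing, two bonds form, C1-N5 and S7-C3, and they join the two ends of partner A to the two atoms of the cyano group of partner B. C1 carries a methyl group. C3 carries a five-membered ring with one oxygen and one nitrogen, and that ring is drawn unchanged on both sides. C1 and N6 are triply bonded in partner A, as are C3 and N5 in partner B; in the product both pairs are ring bonds. The drawn product has two five-membered rings joined by a single bond. This leaves several questions open. How long are the new contacts at the saddle point, how far has each come, what remains of the two multiple bonds, which partner hands over charge, and what does bending each partner cost?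

Geometry comes first. The optimised saddle point has lengths of 2.24 Å for C1-N5 and 2.50 Å for S7-C3 at the transition state. For scale, the finished ring has C1-N5 at 1.37 Å at the product end of the path and S7-C3 at 1.75 Å.

By bond order is meant the Wiberg bond order in the IAO basis, by charge the IAO charge, at B3LYP-D3(BJ)/def2-SVP. How far, then, has each new bond come? The calculation finds a C1-N5 bond order of 0.21 at the transition state and an S7-C3 bond order of 0.28. Counted as progress, C1-N5 stands at 17% of its change in bond order, and S7-C3 stands at 25% of its change in bond order. The two forming bonds have made 21% of their change in bond order on average, and the transition state is early. The two multiple bonds of the partners stand at a C1-N6 bond order of 2.29 at the transition state and an N5-C3 bond order of 2.54. Along the path the bonds change in one stage, and the saddle point has a synchronicity of 0.81 at the transition state.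

Which partner hands over charge? Partner A has given up 0.18 e of charge at the transition state, and partner B has taken up 0.18 e of charge at the transition state. Among the frontier orbitals, the gap from the HOMO of partner B to the LUMO of partner A at B3LYP-D3(BJ)/def2-SVP, 7.5 eV, is larger than the gap from the HOMO of partner A to the LUMO of partner B at B3LYP-D3(BJ)/def2-SVP, 3.7 eV.

Energies come next, and what follows is free energy (low modes after Grimme, 1 M) at ωB97M-V/def2-TZVP on geometries from B3LYP-D3(BJ)/def2-SVP in the gas phase wherever nothing else is named, with each barrier counted from the complex of the two partners. What does it cost to bend each partner into shape? The electronic distortion energy of partner A at B3LYP-D3(BJ)/def2-SVP in the gas phase, 13.0 kcal/mol, is larger than that of partner B, 7.3 kcal/mol. Set against this distortion, the computed structure has an electronic interaction energy of -19.3 kcal/mol between the two distorted partners at the transition state at B3LYP-D3(BJ)/def2-SVP in the gas phase.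

How high is the step itself? The climb comes out as a barrier of 13.1 kcal/mol in free energy (low modes after Grimme, 1 M) above the complex of the two partners at ωB97M-V/def2-TZVP//B3LYP-D3(BJ)/def2-SVP in the gas phase. Where does the step end? The path closes with a reaction energy of -48.9 kcal/mol in free energy (low modes after Grimme, 1 M) between the minima at the two ends of the path at ωB97M-V/def2-TZVP//B3LYP-D3(BJ)/def2-SVP in the gas phase.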